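Put yourself in the forecaster's seat, with nothing before you but the drawn structures. The forecaster thought at once of a ring of atoms passing two hydrogens toward each other. Let me show you what it was looking at. The reactant is `CCOCCOC`, and with labels on the reacting atoms it reads `CCOC[CH2:4][O:8][CH3:9]`. O8 is an ether oxygen. On one side it carries C4, which bears H4. On the other side it carries the methyl carbon C9, which bears H9. The products are `[CH2-:9][O+:8]=[CH:4]COCC` and `[H][H]`. What has to happen on the way? C4-H4 breaks, C9-H9 breaks, and H4-H9 forms. As drawn, the organic product has a positive formal charge on O8 and a negative one on C9.

How did the forecaster go from there to a barrier? The forecaster reasoned that making dihydrogen out of two carbon-hydrogen bonds should be demanding in itself. It reasoned that the new bond would have to build up while both old bonds were already giving way. The forecaster argued that the separation of charge in the product would be only partly relieved through the oxygen. It thought that the negative carbon would find support only in the neighbouring positive centre. From all this the forecaster expected a very costly step.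

And the look of the transition state? The forecaster assumed that the product would lie high in energy, so that the transition state should look like the product. It therefore expected a late transition state. It expected C9-H9 to be considerably stretched there, and it expected the two hydrogens to be close to their final distance.

Now you turn to the calculation, and geometry comes before energy. Take the pair of hydrogens. At the saddle point the optimised structure has H4-H9 measuring 0.83 Å at the transition state, and the separated molecule shows H4-H9 measuring 0.77 Å at the product end of the path. The blind forecast of 1.00 Å for H4-H9 at the transition state is 0.17 Å longer than the calculated value.

What about the methyl side? You start from C9-H9 measuring 1.11 Å at the reactant end of the path. The same bond appears as C9-H9 measuring 1.95 Å at the transition state. On that bond, the forecast of 1.50 Å for C9-H9 is 0.45 Å shorter than the calculated value. You may ask how the other carbon-hydrogen bond compares, and the answer is that C9-H9 at the transition state, 1.95 Å, and C4-H4, 1.95 Å, are about the same.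

How far have the bonds come? You need one convention here: charges are IAO charges and bond orders are Wiberg bond orders in the IAO basis, at B3LYP-D3(BJ)/def2-SVP. With that settled, H4-H9 stands at 81% of its change in bond order at the transition state, and C9-H9 stands at 82% of its change in bond order. For the bond at C4, C4-H4 stands at 82% of its change in bond order. Across the set, the three forming and breaking bonds have made 82% of their change in bond order on average. Concerning the place of the saddle point on the path, the blind forecast that the transition state would be late holds: the transition state is late.

Do the three changes keep pace with one another? The analysis yields a synchronicity of 0.99 at the transition state, and the path runs in one stage. The bond between oxygen and the methyl carbon also takes part, with an O8-C9 bond order of 1.25 at the transition state.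

How high is the climb? A second convention is needed for that: the level is ωB97M-V/def2-TZVP//B3LYP-D3(BJ)/def2-SVP in the gas phase and the energies are given in electronic energy, unless something else is named; a barrier is counted from the minimum at the reactant end of the path. The calculation finds an 89.7 kcal/mol barrier in electronic energy above the minimum at the reactant end of the path at ωB97M-V/def2-TZVP//B3LYP-D3(BJ)/def2-SVP in the gas phase. The blind forecast of 95.0 kcal/mol for the barrier in electronic energy above the minimum at the reactant end of the path at ωB97M-V/def2-TZVP//B3LYP-D3(BJ)/def2-SVP in the gas phase lies 5.3 kcal/mol over the calculated value.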